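`[CH:6]#[N+:5][NH-:4].C[C:8](C)=[N:1]c1ccco1`

The bonds to make are C6-N1 and N4-C8, in the step `[CH:6]#[N+:5][NH-:4].C[C:8](C)=[N:1]c1ccco1>>C[C:8]1(C)[NH:4][N:5]=[CH:6][N:1]1c1ccco1`. No drawn bond is lost outright: C6-N5 goes from triple to double as drawn, and N1-C8 drops to a single bond. As drawn, from left to right, this step is a 1,3-dipolar cycloaddition of a nitrile imine to an imine. Partner A is `[CH:6]#[N+:5][NH-:4]`, which bears N4, N5 and C6, and partner B is `C[C:8](C)=[N:1]c1ccco1`, which bears N1 and C8.

Now look at what sits on the reacting atoms. C8 carries two methyl groups, N1 carries a furan ring, and C6 and N4 carry one hydrogen each. Both of those hydrogens stay where they are. The new ring in the product has five atoms. C6 and N4 are the two ends of partner A, and N1 and C8 are the two atoms of the double bond of partner B. Do both new bonds grow at one pace? If they do not, which one comes on sooner? How high is the climb, and where does the step end?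

Start with the distances. The optimised saddle point has 1.97 Å for C6-N1 and 2.94 Å for N4-C8 at the transition state. For comparison, the same two bonds come to a C6-N1 distance of 1.40 Å at the product end of the path and an N4-C8 distance of 1.48 Å.

To say how far each bond has come, by bond order is meant the Wiberg bond order in the IAO basis, by charge the IAO charge, at B3LYP-D3(BJ)/def2-SVP. The saddle point carries C6-N1 with a bond order of 0.38 at the transition state and N4-C8 with a bond order of 0.06. Set against the whole change, C6-N1 stands at 34% of its change in bond order, and N4-C8 stands at 7% of its change in bond order. As for the sequence, along the path C6-N1 changes before N4-C8, and the path runs in two stages through a single transition state, with no minimum between them. This is an early transition state.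

Next come the energies, and here the level is ωB97M-V/def2-TZVP//B3LYP-D3(BJ)/def2-SVP in the gas phase, energies are told in electronic energy and a barrier is measured from the complex of the two partners, save where something else is named. The climb comes out as an 11.1 kcal/mol barrier above the complex of the two partners, in electronic energy at ωB97M-V/def2-TZVP//B3LYP-D3(BJ)/def2-SVP in the gas phase.

What does it cost to bend each partner into shape? In the calculation, the electronic distortion energy of partner A at B3LYP-D3(BJ)/def2-SVP in the gas phase, 13.6 kcal/mol, is larger than that of partner B, 3.5 kcal/mol.

And where does the step end? It closes with a reaction energy that comes to -57.5 kcal/mol between the minima at the two ends of the path, in electronic energy at ωB97M-V/def2-TZVP//B3LYP-D3(BJ)/def2-SVP in the gas phase.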